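`C/C(OC(C)C)=[C:7]1/[CH2:5][C:1](=O)[O:4]1`

The bonds that have to break are C5-C1 and O4-C7, in `C/C(OC(C)C)=[C:7]1/[CH2:5][C:1](=O)[O:4]1>>CC(OC(C)C)=[C:7]=[CH2:5].O=[C:1]=[O:4]`. As drawn, from left to right, this step is a loss of carbon dioxide from a 4-alkylidene beta-lactone to an allene. The reactant has a four-membered ring of three carbons and one oxygen. In that ring O4 is bonded to C1 and to C7, and C5 bridges C1 and C7 as a methylene carbon with two hydrogens. C1 also carries a carbonyl oxygen outside the ring. C7 carries a double bond outside the ring to a carbon that bears a methyl group and an isopropoxy group. The product side has two molecules. One is carbon dioxide, with C1 at its centre between O4 and the carbonyl oxygen of the reactant. C1-O4 rises to a double bond. The other is an allene, a chain of three carbons joined by two double bonds. C5 is its methylene end, C7 is its middle carbon, and the carbon with the methyl and isopropoxy groups is its other end. C5-C7 rises to a double bond. No two atoms that stand apart in the reactant are bonded on the product side. A reaction energy is the difference between the separate, relaxed molecules of the two sides; all energies are electronic energies in the gas phase; the geometries come from B3LYP-D3(BJ)/def2-SVP and stay the same at both levels. This step's reaction energy reads -2.1 kcal/mol at M06-2X/def2-TZVP and -0.9 kcal/mol at ωB97M-V/def2-TZVP: the reaction energy shifts by +1.2 kcal/mol. Over 60 counted steps of this class, the median shift is +1.5 kcal/mol and eight of ten fall between +1.3 kcal/mol and +2.1 kcal/mol; this step, one of those counted, lies under that span. Given a further step of the class, its reaction energy at M06-2X/def2-TZVP plus 1.5 kcal/mol stands for the one at ωB97M-V/def2-TZVP, allowing 0.6 kcal/mol, that span's farthest reach from its median; that margin is on the change of level alone. Worked on this step, -2.1 kcal/mol plus 1.5 kcal/mol makes -0.6 kcal/mol; at ωB97M-V/def2-TZVP the calculation gives -0.9 kcal/mol, 0.3 kcal/mol away, inside the margin; since the margin is the span's longer side, a step beyond the end nearer the median can still lie inside it.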